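Start with what is drawn on the page: `CC(C)(C)[N:4]=[N+:8]=[N-:7].C[C:5](C)=[CH2:9]>>CC(C)(C)[N:4]1[N:8]=[N:7][C:5](C)(C)[CH2:9]1`. The azide `CC(C)(C)[N:4]=[N+:8]=[N-:7]` has a tert-butyl group on N4, with N8 in the middle of the chain and N7 at its free end. The alkene `[CH2:9]=[C:5](C)C` has two methyl groups on C5 and a plain methylene end at C9. Two bonds form, N4-C9 and N7-C5, and C9-C5 and N4-N8 each drop to a single bond. The product `C[C:5]1(C)[CH2:9][N:4](C(C)(C)C)[N:8]=[N:7]1` is a ring of five atoms, with the tert-butyl group still on N4 and both methyl groups still on C5.

The second reaction uses the same azide: `CC(C)(C)[N:4]=[N+:8]=[N-:7].C[C:5](C=O)=[CH2:9]>>CC(C)(C)[N:4]1[N:8]=[N:7][C@:5](C)(C=O)[CH2:9]1`. Its alkene `[CH2:9]=[C:5](C)C=O` keeps one methyl group on C5, and a formyl group stands in place of the other. The one change sits directly on C5, an atom that takes on a new bond. The tert-butyl group on N4 and the methylene end at C9 stay as they were.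

From these structures the forecaster reasoned that the alkene's electron demand would steer the reaction. It thought the conjugated carbonyl of the formyl member would make the alkene electron-poor, but it mistook C5 for the better acceptor site, which in such an alkene is the far carbon, C9. The alkene of the methyl member would offer the azide no low-lying orbital to accept electrons. The forecaster concluded that the formyl member would have the clearly lower barrier. It also guessed how large the gap between the two barriers would be.

What follows is electronic energy at ωB97M-V/def2-TZVP on geometries from B3LYP-D3(BJ)/def2-SVP in the gas phase, with each barrier counted from the separated molecules, wherever nothing else is named. The blind forecast that the formyl member would have the lower barrier holds: the barrier in electronic energy above the separated molecules at ωB97M-V/def2-TZVP//B3LYP-D3(BJ)/def2-SVP in the gas phase for the formyl member, 17.8 kcal/mol, is lower than that for the methyl member, 21.9 kcal/mol. Now the gap itself: the blind forecast of 5.0 kcal/mol for the gap by which the formyl member would lie below the other, both barriers taken in electronic energy above the separated molecules at ωB97M-V/def2-TZVP//B3LYP-D3(BJ)/def2-SVP in the gas phase, came out 0.9 kcal/mol too large, which counts as a hit. In the calculation, the barrier in electronic energy above the separated molecules at ωB97M-V/def2-TZVP//B3LYP-D3(BJ)/def2-SVP in the gas phase of the formyl member lies 4.1 kcal/mol below that of the methyl member. Beside it stands a second pair of barriers: the barrier in electronic energy above the separated molecules at B3LYP-D3(BJ)/def2-SVP in the gas phase for the methyl member, 16.1 kcal/mol, is higher than that for the formyl member, 11.6 kcal/mol.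

Now each member's transition state. The formyl member's is s-cis: the oxygen of the carbonyl group on C5 stands on the same side of its bond to C5 as the double bond C9-C5. The charges are IAO charges and the bond orders are of Wiberg's kind, in the IAO basis, at B3LYP-D3(BJ)/def2-SVP. How far have the two new bonds, N7-C5 at the changed carbon and N4-C9 at the methylene end, come by this point? The mean share of their change in bond order that the two forming bonds have made at the transition state of the methyl member, 35%, and that at the transition state of the formyl member, 36%, are about the same. The transition state is early in both members. How evenly do they change? The synchronicity at the transition state of the formyl member, 0.81, is smaller than that at the transition state of the methyl member, 0.98. The step ends at the ring product, and the reaction energy in electronic energy between the separate, relaxed molecules of the two sides at ωB97M-V/def2-TZVP//B3LYP-D3(BJ)/def2-SVP in the gas phase for the formyl member, -26.1 kcal/mol, is higher than that for the methyl member, -30.5 kcal/mol.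

That leaves the reacting atoms one by one. On the azide side, the charge on N4 at the transition state of the formyl member, -0.18 e, is more positive than that at the transition state of the methyl member, -0.21 e, and the charge on N7 at the transition state of the formyl member, -0.16 e, is more positive than that at the transition state of the methyl member, -0.19 e. At the carbon that carries the change, the charge on C5 at the transition state of the formyl member, -0.07 e, is more negative than that at the transition state of the methyl member, 0.03 e. At the methylene end, the charge on C9 at the transition state of the methyl member, -0.26 e, is more negative than that at the transition state of the formyl member, -0.21 e.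

Does the charge on C9 at the transition state go along with the barrier here?

In this pair the lower barrier in electronic energy above the separated molecules at ωB97M-V/def2-TZVP//B3LYP-D3(BJ)/def2-SVP in the gas phase goes with the less negative charge on C9 at the transition state.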